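`Cl[C:1]#[N+:6][O-:8].CCN(C)[C:5]#[N:9]`

The question is which bonds change in this step and what barrier the calculation gives for it. Chlorine sits on C1 of the nitrile oxide `Cl[C:1]#[N+:6][O-:8]`, and a nitrogen bearing an ethyl and a methyl group sits on C5 of the nitrile `CCN(C)[C:5]#[N:9]`. The reaction as drawn is `Cl[C:1]#[N+:6][O-:8].CCN(C)[C:5]#[N:9]>>CCN(C)[c:5]1[o:8][n:6][c:1](Cl)[n:9]1`. As drawn, from left to right, this step is a 1,3-dipolar cycloaddition of a nitrile oxide to a nitrile. The three-atom unit of the first molecule is the chain C1, N6, O8: C1 has a triple bond to N6, N6 carries a formal positive charge, and O8, bonded to N6 alone, carries a formal negative charge. C1 has chlorine as its only other neighbour. The second molecule offers the triple bond between C5 and N9. N9 bears no substituent, and C5 has the amino nitrogen as its only other neighbour. No reacting atom carries a hydrogen: all the hydrogens of the step lie on the ethyl and methyl groups. Two bonds form between the molecules: C1-N9 joins the chlorine-bearing carbon to the nitrile nitrogen, and O8-C5 joins the oxygen to the amino-bearing carbon. C1-N6 and N9-C5, both triple as drawn in the reactants, remain as bonds between the same atoms but are triple no longer. At the saddle point the reacting atoms C1, N6, O8, C5 and N9 form a ring of five atoms. The product `CCN(C)[c:5]1[n:9][c:1](Cl)[n:6][o:8]1` is new by its five-membered ring, drawn in the order O8, N6, C1, N9, C5; C1 now bears chlorine between two ring nitrogens, C5 bears the amino group between O8 and N9, and the formal charges on N6 and O8 are gone. Counted from the separated molecules: electronic energies, gas phase, geometries from B3LYP-D3(BJ)/def2-SVP throughout. This step's barrier is 11.6 kcal/mol at M06-2X/def2-TZVP and 8.8 kcal/mol at ωB97M-V/def2-TZVP: it moves by -2.8 kcal/mol. Over 56 steps of the class, computed alike, that change has a median of -2.9 kcal/mol; its middle eight tenths run from -3.3 kcal/mol to -2.1 kcal/mol: this step lies inside that span. Add the class's median to a barrier at M06-2X/def2-TZVP: in eight of ten or more of these steps the sum lay within 0.8 kcal/mol of the barrier at ωB97M-V/def2-TZVP; on a next step of the class allow for as much. On this step itself 11.6 kcal/mol with the median added gives 8.7 kcal/mol, 0.1 kcal/mol from the 8.8 kcal/mol at ωB97M-V/def2-TZVP: within that allowance; with nothing added the two barriers lie 2.8 kcal/mol apart; this step is one of the 56 steps counted.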